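Start with what is drawn. In the reactant `[H]/N=[C:7](/[N:4]=[N:1]/[H])[CH3:5]` the carbon C7 carries three things: the methyl group C5, an imine nitrogen with its hydrogen, and the azo nitrogen N4. N4 in turn is doubly bonded to N1, which bears a hydrogen. In the product `[H]/N=[C-:7]/[N+:4](=[N:1]/[H])[CH3:5]` the methyl group sits on N4, which now has a formal positive charge, and C7 is left with two neighbours and a formal negative charge. The whole change is a methyl group moving from one atom to the atom next door. The bond C5-C7 breaks and the bond C5-N4 forms.

What would one expect from these drawings alone? A forecaster who saw only the structures pictured the methyl carbon bridging C7 and N4 on its way across. It reasoned that such a bridged passage should need a single saddle point with no intermediate, so the path would run in one stage. The forecaster thought that the charge-separated product would get very little help from its neighbours. It reasoned that the saddle point should therefore look like the product and lie late on the path. The forecaster argued that the old bond to C7 would be given up before the new bond to N4 had closed. For the barrier, the forecaster assumed the cost of reaching the product plus a further charge for the bridged arrangement.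

Now to the calculated path, followed from the reactant end. Two conventions are needed for it: unless something else is named, an energy here is an electronic energy at B3LYP-D3(BJ)/def2-SVP in the gas phase, and a barrier is counted from the minimum at the reactant end of the path, and bond orders are Wiberg bond orders in the IAO basis.

The place to look at the start is the methyl carbon and its distances to its two possible partners. 2% into the stretch of the path in which the bonds change, the electronic energy at B3LYP-D3(BJ)/def2-SVP in the gas phase stands at 21.3 kcal/mol above the minimum at the reactant end of the path; C5-N4 is 2.26 Å long (bond order 0.03), C5-C7 is 1.67 Å long (0.91).

Where does the top of the path lie? At its summit the path shows a barrier of 73.7 kcal/mol in electronic energy above the minimum at the reactant end of the path at B3LYP-D3(BJ)/def2-SVP in the gas phase. A single-point energy on the same geometries yields a barrier of 82.9 kcal/mol in electronic energy above the minimum at the reactant end of the path at ωB97M-V/def2-TZVP//B3LYP-D3(BJ)/def2-SVP in the gas phase. On the height of the climb, the blind forecast of 68.0 kcal/mol for the barrier in electronic energy above the minimum at the reactant end of the path at B3LYP-D3(BJ)/def2-SVP in the gas phase came out 5.7 kcal/mol too low.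

As to the location of that summit, the transition state comes at 62% of the stretch of the path in which the bonds change. The blind forecast that the transition state would be late holds: judged by how far the bond changes have come, the transition state is late.

Beyond the summit, the same two distances from C5 are again the thing to watch, along with the bond orders that go with them. 74% into the stretch of the path in which the bonds change, the electronic energy at B3LYP-D3(BJ)/def2-SVP in the gas phase stands at 70.8 kcal/mol above the minimum at the reactant end of the path; C5-N4 is 1.85 Å long (bond order 0.59), C5-C7 is 2.26 Å long (0.11).

Do the two bonds change hand in hand or one after the other? Each bond has its own midpoint on the path: C5-C7 reaches half of its change at 42% of the stretch of the path in which the bonds change, and C5-N4 reaches half of its change at 67% of that stretch. Turning to the sequence: the blind forecast that C5-C7 would change before C5-N4 along the path holds: along the path C5-N4 lags behind C5-C7.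

What remains is the overall form of the profile. The forecast that the path would run in one stage holds: the path has a single stage.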